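Hydrogen is the only substituent anywhere near the reacting atoms of this reaction: `[CH:4]#[N+:3][NH-:9].[CH2:7]=[O:1]>>[CH:4]1=[N:3][NH:9][CH2:7][O:1]1`. C4 bears one hydrogen, N9 bears one, C7 bears two, and N3 and O1 bear none. There is no carbon chain, no ring and no further heteroatom on either molecule.

What does each molecule bring? In `[CH:4]#[N+:3][NH-:9]` three heavy atoms form a chain that runs from C4 through N3 to N9. C4 and N3 share a triple bond, and N3-N9 is drawn as a single bond. N3 carries the formal positive charge and N9 the formal negative charge. In `[CH2:7]=[O:1]` C7 and O1 share a double bond, and neither atom carries a formal charge.

Which atoms link up? The chain has two ends, C4 and N9, and the carbonyl group has two atoms, C7 and O1. The product `[CH:4]1=[N:3][NH:9][CH2:7][O:1]1` pairs them: C4 now bears O1 and N9 now bears C7. So C4-O1 forms and N9-C7 forms, two new bonds in the same step, one at each end of the chain.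

What becomes of the bonds already there? C4-N3 drops to a double bond. O1-C7 drops to a single bond. N3-N9 is drawn single on both sides of the arrow. The formal charges on N3 and N9 are absent from the product.

What does the product look like? Five atoms close into one ring, running C4, N3, N9, C7, O1 and back to C4. O1 stands between C4 and C7, and N3 and N9 are neighbours. The one double bond of the ring lies between C4 and N3. C4 keeps its hydrogen, N9 keeps its hydrogen and C7 keeps both of its own, so no hydrogen moves in this step.

And where the two molecules meet? At the saddle point the reacting atoms form a ring of five atoms.

How high is the barrier of this step? Energies are electronic, at B3LYP-D3(BJ)/def2-SVP; the barrier is counted from the complex of the two partners; each number in a solvent rests on single points at the gas-phase geometries and is set against the gas phase; 0.5 kcal/mol or less counts as about the same. The calculation finds a barrier of 8.9 kcal/mol in the gas phase. The conductor-like model lowers the barrier by 0.3 kcal/mol in acetonitrile and lowers it by 0.2 kcal/mol in toluene: both count as about the same as in the gas phase. SMD lowers the barrier by 0.5 kcal/mol in acetonitrile and lowers it by 0.3 kcal/mol in toluene: both count as about the same as in the gas phase. The conductor-like model and SMD lie within 0.5 kcal/mol of each other in the barrier, for each solvent.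

The charges are IAO charges. The labelled atoms are C4, N3 and N9 of the chain and C7 and O1 of the carbonyl group, and at them C4-O1 and N9-C7 form, C4-N3 drops to a double bond and O1-C7 drops to a single bond. Signs aside, the labelled atoms bear 0.34 e less charge at the transition state than at the reactant end of the path. Take 100 steps computed alike whose labelled atoms bear over 0.10 e less charge, signs aside, at the transition state: acetonitrile in the conductor-like model lowers the barrier in 31 of them, leaves it about the same in 35 and raises it in 34; this step is among the 35 with about the same barrier; in SMD acetonitrile leaves this step's barrier about the same.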